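Look at the groups on the reacting atoms in this reaction: `CC[C:6](C)=[C:3]=O.CC(C)C=[C:8]=[O:4]>>CC[C@@:6]1(C)[C:3](=O)[O:4]/[C:8]1=C\C(C)C`. What do you see on the left? Two ketenes, each a chain of carbon, carbon and oxygen joined by two double bonds. In the one written on the left, C3 is the carbon bearing oxygen, and its outer neighbour C6 carries an ethyl group and a methyl group, so C6 has no hydrogen on it. In the other ketene, C8 is the carbon bearing the oxygen O4, and its outer neighbour carries one hydrogen and an isopropyl group. The isopropyl group therefore stands one carbon away from C8.

Now the right-hand side. What has become of these atoms? The product as drawn holds a four-membered ring of three carbons and one oxygen. Walk around it: C6, then C3, then O4, then C8, and back to C6. Which bonds does that take? Two bonds form, C6-C8 and C3-O4. C6-C3 drops to a single bond, and C8-O4 drops to a single bond.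

And which double bonds stay? The unlabelled oxygen stays double-bonded to C3, so C3 is a carbonyl carbon in the ring, bonded to the ring oxygen O4. C8 stays double-bonded to its outer carbon, which stands outside the ring with its hydrogen and its isopropyl group. C6 now bears four different groups: the ethyl group, the methyl group, C3 and C8. So the two ketenes take different parts: one gives up its carbon-carbon double bond, the other its carbon-oxygen double bond.

What does it cost you to reach the saddle point between these structures?

No structure was relaxed in a solvent: each number there rests on single points at the gas-phase geometries and is set against the gas phase; energies are electronic, at B3LYP-D3(BJ)/def2-SVP, the barrier counted from the complex of the two partners; 0.5 kcal/mol or less counts as about the same. The calculation gives a barrier of 19.7 kcal/mol in the gas phase. The conductor-like model lowers the barrier by 5.7 kcal/mol in acetonitrile and lowers it by 3.0 kcal/mol in toluene. SMD lowers the barrier by 5.6 kcal/mol in acetonitrile and lowers it by 2.5 kcal/mol in toluene. Which of the two continuum models is used, the conductor-like one or SMD, moves the barrier by no more than 0.5 kcal/mol for either solvent. The charges are IAO charges. The labelled atoms are, as drawn, C3 and C8, the two ketene carbons bearing oxygen, the outer carbon C6 and the oxygen O4 on C8; at them C6-C8 and C3-O4 form, while C6-C3 and C8-O4 drop to single bonds. The labelled atoms bear about as much charge, whatever its sign, at the transition state as at the reactant end of the path. Take 100 steps computed alike whose labelled atoms bear about as much charge, signs aside, at the transition state: acetonitrile in the conductor-like model lowers the barrier in 54 of them, leaves it about the same in 33 and raises it in 13; this step is among the 54 with the lower barrier; in SMD acetonitrile lowers this step's barrier.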